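Begin with what sits next to the metal, here in the pair of an iridium hydride complex and a bromophenyl ketone: `Brc1ccc([C:7](CSc2nnc(-c3ccccc3)o2)=[O:5])cc1.[IrH+:4]<-1<-2<-3<-45(<-[NH:6](C)CC[O:1]5)<-[c]5(C)[c-]4([c]1([c]3([c]25C)C)C)C>>Brc1ccc([C@@H:7](CSc2nnc(-c3ccccc3)o2)[OH:5])cc1.[Ir+:4]<-1<-2<-3<-45(<-[c]6([c]4([c]1([c]2([c-]63C)C)C)C)C)[O:1]CC[N:6]5C`. At the start Ir4 holds pentamethylcyclopentadienyl and an amino alkoxide. Ir4 also holds H4, and N6 holds H6 and a methyl group. C7 of the ketone carries O5, a bromophenyl ring, and a methylene joined through sulfur to an oxadiazole ring that bears a phenyl ring. What does this complex do to that ketone? In kind, the step is a transfer of two hydrogens, one from iridium and one from nitrogen, to a carbonyl group. As the drawing has it, C7-H4 and O5-H6 form, and Ir4-H4 and N6-H6 break. Just this step of the cycle was calculated. The two molecules lie together as a single complex at the start and at the end. The neural network potential OrbMol v2 supplied both energies and geometries. The whole is neutral, as the charges drawn on the metal and on its ring cancel.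

The forecaster had the structures, the type of step, the method and a remark on the start, but no number. The forecaster reasoned that the strongly donating methylated ring made the hydride H4 rich in electrons, while coordination kept H6 on N6 acidic. It therefore pictured a concerted but uneven transfer outside the metal's inner sphere, with the hydride reaching C7 ahead of the proton reaching O5. It judged C7 a good acceptor, activated by the bromoaryl ring and by the sulfur-bearing methylene with its electron-poor oxadiazole, and it took the barrier to be modest, as no charge separation had to be paid for once the partners were aligned. For the end it saw an electron-poor iridium centre relieved by donation from N6 and O1, with the new alcohol still hydrogen-bonded to that basic site. It weighed the lost iridium-hydride bond and carbonyl pi bond against the new carbon-hydrogen and oxygen-hydrogen bonds and the stronger amido donation, and found the step almost balanced, tilted a little uphill. It placed the saddle point early to central for the hydride, with H4 still far from C7 and Ir4-H4 stretched only moderately.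

Now turn to the calculation. The hydride still bridges metal and carbon at the transition state, nearer to carbon, while the proton is on the move. Follow H4 first, from Ir4 to C7. In the first minimum Ir4-H4 is 1.60 Å, at the transition state 1.94 Å, and the guess for Ir4-H4 in the transition structure, 1.72 Å, proved 0.22 Å too short. C7-H4 moves from 1.23 Å at the saddle point to 1.10 Å in the second minimum, and the guess for C7-H4 at the saddle, 1.55 Å, came out 0.32 Å too long. The angle Ir4-H4-C7 is 151° in the transition state. Then follow H6 from N6 to O5. In the first minimum N6-H6 is 1.02 Å, at the transition state 1.13 Å. O5-H6 is 0.99 Å in the second minimum. The saddle-point length of O5-H6 is left out, as the method fixes it less well. O5-C7 passes from 1.21 Å through 1.31 Å in the transition state to 1.40 Å. The chelate completes the picture, with N6 and O1 on Ir4 from start to end. At the transition state Ir4-N6 comes to 2.10 Å; it is 2.15 Å in the first minimum and 1.97 Å in the second minimum. In the first minimum Ir4-O1 is 2.08 Å, at the saddle point 2.01 Å, in the second minimum 1.96 Å.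

Now the energies. OrbMol v2 aims to copy ωB97M-V/def2-TZVPD; a small network taught at this level on like steps corrected the electronic energies. The electronic energies contain no zero-point energy, while a hydrogen moves in this step. Counting starts at the starting minimum, in gas-phase electronic energy. The step needs a climb of 14.5 kcal/mol to the saddle point. Just one starting arrangement and conformer of the partners was followed. On the barrier the forecaster said 9.0 kcal/mol, which is 5.5 kcal/mol too low. The step ends 4.2 kcal/mol below its start, and the guess for end minus start, 2.0 kcal/mol, was 6.2 kcal/mol too high. The alcohol complex faces a barrier that comes to 18.7 kcal/mol for the way back.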